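What does the drawing itself tell? Here is the step: `CC[N:4]=[N+:9]=[N-:3].C1COC([C:8]#[CH:5])O1>>CC[n:4]1[n:9][n:3][c:8](C2OCCO2)[cH:5]1`. On the azide, N4 carries the ethyl group, N9 in the middle carries the formal positive charge, and N3 at the end carries the formal negative charge and no substituent. On the alkyne, C5 carries only a hydrogen, while C8 carries a ring with two oxygen atoms, joined through the carbon that stands between those oxygens. Two bonds form, N4-C5 and N3-C8, so the nitrogen with the ethyl group meets the carbon with the hydrogen, and the end nitrogen meets the carbon with the ring. At the saddle point these reacting atoms form a ring of five atoms.

The step drawn here, read from left to right, is a 1,3-dipolar cycloaddition of an azide to an alkyne.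

That much needs no calculation. What has to be known next is how high the saddle point stands, and a careful reader asks at once what high means here: in which kind of energy, and counted from where? Does the figure stay put from one kind of energy to the next?

A convention comes ahead of the number: energies are given in electronic energy at ωB97M-V/def2-TZVP//B3LYP-D3(BJ)/def2-SVP in the gas phase and a barrier is counted from the complex of the two partners, unless something else is named. On that footing the calculation gives a barrier of 22.6 kcal/mol above the complex of the two partners, in electronic energy at ωB97M-V/def2-TZVP//B3LYP-D3(BJ)/def2-SVP in the gas phase.

What is missing from that figure? Vibration, for a start. Zero-point energy is the vibrational energy that a molecule keeps even in its lowest vibrational state. With that term included, the calculation arrives at a barrier of 22.4 kcal/mol above the complex of the two partners, in electronic energy with zero-point energy at ωB97M-V/def2-TZVP//B3LYP-D3(BJ)/def2-SVP in the gas phase. And how large is the shift itself? Going from electronic energy to electronic energy with zero-point energy at B3LYP-D3(BJ)/def2-SVP in the gas phase moves the barrier, counted from the complex of the two partners, by 0.2 kcal/mol: the two values count as about the same.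

What does enthalpy do to the figure? Enthalpy brings a barrier of 21.6 kcal/mol above the complex of the two partners, in enthalpy at ωB97M-V/def2-TZVP//B3LYP-D3(BJ)/def2-SVP in the gas phase.

Free energy is the next question. The harmonic treatment gives a barrier of 24.0 kcal/mol above the complex of the two partners, in free energy (harmonic, 1 atm) at ωB97M-V/def2-TZVP//B3LYP-D3(BJ)/def2-SVP in the gas phase. Again, what is the shift? Going from electronic energy to free energy (harmonic, 1 atm) at B3LYP-D3(BJ)/def2-SVP in the gas phase raises the barrier, counted from the complex of the two partners, by 1.4 kcal/mol.

How are the low modes handled, and what happens when that treatment changes? Treated after Grimme, they give a barrier of 23.5 kcal/mol above the complex of the two partners, in free energy (low modes after Grimme, 1 atm) at ωB97M-V/def2-TZVP//B3LYP-D3(BJ)/def2-SVP in the gas phase.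

Does the standard state enter? With the other standard state, the low-mode treatment gives a barrier of 23.5 kcal/mol above the complex of the two partners, in free energy (low modes after Grimme, 1 M) at ωB97M-V/def2-TZVP//B3LYP-D3(BJ)/def2-SVP in the gas phase. The harmonic treatment there gives a barrier of 24.0 kcal/mol above the complex of the two partners, in free energy (harmonic, 1 M) at ωB97M-V/def2-TZVP//B3LYP-D3(BJ)/def2-SVP in the gas phase.

That leaves the other end of the path: where does the step lead? One figure is a reaction energy of -71.5 kcal/mol between the minima at the two ends of the path, in electronic energy at B3LYP-D3(BJ)/def2-SVP in the gas phase. The other is a reaction energy of -73.7 kcal/mol between the minima at the two ends of the path, in electronic energy at ωB97M-V/def2-TZVP//B3LYP-D3(BJ)/def2-SVP in the gas phase.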